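Faced with `C(CC[CH2:5][Br:9])[N:6](CCNC(=O)c1ccccc1C)[C@H]1[C@H]2[C@@H]1CN(C(OCC)=O)C2>>O=C(OCC)N1C[C@H]2[C@@H](C1)[C@@H]2[N+:6]1([CH2:5]CCC1)CCNC(=O)c1c(C)cccc1.[Br-:9]`, the forecaster thought of N6 attacking C5 from the back as bromide leaves.

The drawing shows a displacement of bromide by an amine of the same chain, which closes a ring.

The drawing shows C5 at the end of a four-carbon chain on N6, with Br9 on C5. N6 also bears a carbon of the cyclopropane ring and an arm that carries an amide. The product side shows a new five-membered ring with a formal positive charge on its nitrogen, beside a bromide ion.

How high should the barrier be? The forecaster reasoned that a neutral molecule turning into an ion pair would pay heavily for separating charge. It thought the four-carbon tether should suit ring closure. The forecaster expected hindrance at N6 to cost something. It judged that the cyclopropyl substituent would make the lone pair of N6 slightly less available and raise the barrier modestly. The forecaster argued that the amide hydrogen on the side arm should reach the departing bromide and lower the barrier noticeably. The forecaster concluded with one figure from this balance of help and cost.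

What should the transition state look like? The forecaster pictured a late and strongly polar one. It expected C5-Br9 to be stretched well beyond its normal length. It expected N6-C5 to be fairly advanced, in keeping with that late picture.

Now the height, in computed numbers. The origin of both energies and geometries is the neural network potential OrbMol v2. Gas-phase free energy (298 K, 1 atm, Grimme's treatment of low modes) is meant, counted from the path's first minimum, where nothing else is named. This step has a barrier of 30.6 kcal/mol. The blind guess of 23.0 kcal/mol for the barrier was 7.6 kcal/mol too low. Beside it stands a 0.9 kcal/mol reaction energy from start to end of the path, with the products still together as an ion pair. The path began from a single starting conformer.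

Next, the two changing bonds. Wiberg bond orders come from GFN2-xTB. The saddle point carries an N6-C5 bond order of 0.32 at the saddle beside a C5-Br9 bond order of 0.55.

What of the forming bond, N6-C5? The optimised structures give N6-C5 measuring 1.51 Å at the product end of the path, and N6-C5 measuring 2.05 Å at the saddle. The forecast of 2.05 Å for N6-C5 came out right to the printed digit.

And the breaking bond, C5-Br9? The geometries show C5-Br9 of length 1.95 Å in the path's first minimum, then C5-Br9 measuring 2.51 Å at the transition state. The forecast of 2.55 Å for C5-Br9 proved 0.04 Å too long. The potential imitates ωB97M-V with def2-TZVPD. The reaction energy is uphill only because nothing solvates the ions in the gas phase: in a polar solvent such a ring closure runs downhill, to the ammonium salt.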